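The bonds to be made and broken lie between the labelled atoms of `C[Si:8](C)(C)[C:6](c1cc(F)cc(F)c1)=[O:7]>>C[Si:8](C)(C)[O:7][C:6]c1cc(F)cc(F)c1`. The step drawn here, read from left to right, is a 1,2-shift of silicon from carbon to oxygen in an acylsilane. Three labelled atoms take part: the carbonyl carbon C6, its oxygen O7 and the silicon Si8. One new bond forms, Si8-O7, and one bond breaks, Si8-C6. The bond between the two atoms of the carbonyl group changes as well: C6-O7, drawn as a double bond in the reactant, drops to a single bond. In the reactant `C[Si:8](C)(C)[C:6](=[O:7])c1cc(F)cc(F)c1`, C6 has three neighbours: O7, Si8 and a carbon of a six-membered benzene ring. O7 is bonded to C6 alone. Si8 carries three methyl groups besides C6, which gives it four carbon neighbours. The benzene ring bears two fluorine atoms, both meta to the ring carbon bonded to C6, and the ortho and para positions carry hydrogen. The methyl groups stay on Si8 and the ring stays on C6 through the step, and none of their bonds appears among those that change. In the product `C[Si:8](C)(C)[O:7][C:6]c1cc(F)cc(F)c1`, O7 bridges Si8 and C6. C6 now bears two bonds, one to O7 and one to the ring, and carries no hydrogen: it is a divalent carbene carbon. The step has one reactant and one product, these two are isomers, and neither is drawn with a formal charge. Barriers from the reactant at its lowest located minimum, in electronic energy, in the gas phase, on geometries optimised at B3LYP-D3(BJ)/def2-SVP. -6.8 kcal/mol: by so much this step's barrier moves from B3LYP-D3(BJ)/def2-SVP, 36.1 kcal/mol, to ωB97M-V/def2-TZVP, 29.3 kcal/mol. The class's own record, 43 steps computed alike: a median move of -7.1 kcal/mol, eight of ten from -7.8 kcal/mol to -6.7 kcal/mol: this step lies inside that span. A next step of this class computed alike: its barrier at B3LYP-D3(BJ)/def2-SVP plus the class's median, give or take 0.7 kcal/mol, is what to expect at ωB97M-V/def2-TZVP: it held in eight of ten or more of these steps. On this step itself 36.1 kcal/mol with the median added gives 29.0 kcal/mol, 0.3 kcal/mol from the 29.3 kcal/mol at ωB97M-V/def2-TZVP: within that allowance; with nothing added the two barriers lie 6.8 kcal/mol apart; this step is itself among the 43 steps counted.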